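Read what sits around the reacting atoms in `CO/[CH:3]=[CH:8]/[CH2:7][B:6](F)F>>CO[C@@H:3]([CH:8]=[CH2:7])[B:6](F)F`. On the left, C3 carries a methoxy group and a hydrogen, and it is double-bonded to C8. C8 is joined to C7, a methylene carbon, and C7 holds the boron atom B6. B6 carries two fluorines. On the right, C3 keeps its methoxy group and also holds B6, and C8 and C7 make up a vinyl group with C7 as its methylene end. So B6-C3 forms and B6-C7 breaks, while C7-C8 rises to a double bond and C8-C3 drops to a single bond.

The step drawn here, read from left to right, is a 1,3-borotropic shift of an allylboron compound.

From these structures alone one would expect a compact transition state with B6 bridging C3 and C7 at once. The forecaster judged an intermediate implausible and expected a single transition state between the two minima, so the path should run in one stage. The forecaster reasoned that the two fluorines on B6 would blunt the Lewis acidity of boron and push the barrier upward. The methoxy group on C3 should work partly the other way, with its oxygen leaning toward boron as the new bond forms. The forecaster judged the two ends to be of comparable stability. That balance should give a central transition state, with the forming and breaking bonds changing together as boron slides across the allyl fragment. The forecaster judged the fluorine effect against that balance to reach a figure for the barrier.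

For the numbers, energies are given in electronic energy at B3LYP-D3(BJ)/def2-SVP in the gas phase, unless something else is named, and a barrier is counted from the minimum at the reactant end of the path. The bond orders are of Wiberg's kind, in the IAO basis and the charges are IAO charges.

Take B6 and its distances to C3 and C7: at 1% of the stretch of the path in which the bonds change the electronic energy at B3LYP-D3(BJ)/def2-SVP in the gas phase is 13.7 kcal/mol above the minimum at the reactant end of the path, with B6-C3 at 2.46 Å (bond order 0.10), B6-C7 at 1.56 Å (0.95).

Where does the transition state lie on this stretch? The transition state comes at 49% of the stretch of the path in which the bonds change. The blind forecast that the transition state would be central holds: judged by how far the bond changes have come at the transition state, 56% on average (under 40% early, over 60% late), the transition state is central; the per cent of the stretch says where it lies on the way, which is another measure.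

How high is the climb? Recomputing on the same geometry gives a barrier in electronic energy above the minimum at the reactant end of the path at ωB97M-V/def2-TZVP//B3LYP-D3(BJ)/def2-SVP in the gas phase that comes to 40.1 kcal/mol. The path itself has a barrier in electronic energy above the minimum at the reactant end of the path at B3LYP-D3(BJ)/def2-SVP in the gas phase that comes to 40.2 kcal/mol. The blind forecast of 22.0 kcal/mol for the barrier in electronic energy above the minimum at the reactant end of the path at B3LYP-D3(BJ)/def2-SVP in the gas phase lies 18.2 kcal/mol under the calculated value.

Do B6-C3 and B6-C7 change together or one after the other? B6-C3 reaches half of its change at 43% of the stretch of the path in which the bonds change, and B6-C7 reaches half of its change at 49% of that stretch. The blind forecast that the two bonds would change together along the path has the numbers leaning slightly against it: they put B6-C3 ahead, though not by enough on every measure for a firm call.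

As for the shape of the path, the forecast that the path would run in one stage holds: along the path the bonds change in one stage.

Past the transition state, the atoms to check are again B6, C3 and C7: at 75% of the stretch of the path in which the bonds change the electronic energy at B3LYP-D3(BJ)/def2-SVP in the gas phase is 27.7 kcal/mol above the minimum at the reactant end of the path, with B6-C3 at 1.59 Å (bond order 0.88), B6-C7 at 2.37 Å (0.15). The point at 75% of that stretch is not the path's end: its energy stands 16.0 kcal/mol above the minimum at the product end of the path. The step as drawn has a reaction energy of 11.7 kcal/mol in electronic energy between the minima at the two ends of the path at B3LYP-D3(BJ)/def2-SVP in the gas phase. At this level the step runs further uphill than the forecaster expected in judging the two ends to be of comparable stability.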